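The forecaster could see the structures, the bonds that change, the level, the medium and what was asked; it could see no number of the calculation. As drawn, the step reads `[BH3-:7][NH3+:1].C[C@H](F)[CH:8]=[O:3]>>[BH2:7][NH2:1].C[C@H](F)[CH2:8][OH:3]`. As drawn, from left to right, this step is a transfer of two hydrogens from an amine borane to a carbonyl group. Partner A is `[BH3-:7][NH3+:1]`, which bears N1, B7, H1 and H7, and partner B is `C[C@H](F)[CH:8]=[O:3]`, which bears O3 and C8.

In partner A, N1 and B7 are bonded to each other, H1 stands on N1 and H7 stands on B7. As drawn, partner A carries a formal plus charge on N1 and a formal minus charge on B7. Partner B has a chain of three carbons: O3 is doubly bonded to C8 at one end, and the carbon next to C8 bears the fluorine, a hydrogen and a methyl group. Across the arrow, H1-O3 and H7-C8 form, H1-N1 and B7-H7 break, and C8-O3 drops to a single bond. H1 ends on O3 and H7 ends on C8.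

The forecaster reasoned that the hydrogen on B7 would carry hydridic character and that the hydrogen on N1 would carry protic character. It expected these two to meet the polarized carbonyl group end for end. The forecaster argued that the fluorine next to C8 would make C8 a better hydride acceptor. It judged that this should lower the barrier somewhat. The forecaster assumed a cyclic arrangement that would bring the reacting atoms close. Neither forming bond should then be very long. H1 was thought to sit between two electronegative atoms whose combined separation would be small. H1-O3 should therefore be a little shorter than H7-C8. The forecaster inferred its figure for the barrier from that match, the cyclic arrangement and the fluorine. The forecaster pictured a transition state that would be central.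

The optimised saddle point has a single imaginary frequency of 594i cm-1, and the path runs in one stage. The bonds that form come up for inspection next. On the way to O3, the calculation places H1-O3 measuring 1.41 Å at the transition state. The forecast of 1.40 Å for H1-O3 is 0.01 Å shorter than the calculated value and counts as a hit. The path then ends with H1-O3 measuring 0.97 Å at the product end of the path. At C8, the computed structure has H7-C8 measuring 1.43 Å at the transition state. The forecast of 1.50 Å for H7-C8 is 0.07 Å longer than the calculated value and counts as a hit. The close of the path brings H7-C8 measuring 1.11 Å at the product end of the path. The bonds that break start the path as H1-N1 measuring 1.03 Å at the reactant end of the path and B7-H7 measuring 1.23 Å. At the saddle point they appear as H1-N1 measuring 1.12 Å at the transition state and B7-H7 measuring 1.35 Å.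

The energies come next. The level is B3LYP-D3(BJ)/def2-TZVP//B3LYP-D3(BJ)/def2-SVP in the gas phase and the energies are given in electronic energy, unless something else is named; a barrier is counted from the separated molecules. Among the frontier orbitals, the gap from the HOMO of partner A to the LUMO of partner B at B3LYP-D3(BJ)/def2-SVP, 6.1 eV, is smaller than the gap from the HOMO of partner B to the LUMO of partner A at B3LYP-D3(BJ)/def2-SVP, 7.5 eV. Bringing each partner into its saddle-point geometry has a price: the electronic distortion energy of partner B at B3LYP-D3(BJ)/def2-SVP in the gas phase, 12.1 kcal/mol, is smaller than that of partner A, 15.7 kcal/mol. Set against it is an electronic interaction energy of -31.3 kcal/mol between the two distorted partners at the transition state at B3LYP-D3(BJ)/def2-SVP in the gas phase. Measured from the complex, the calculation gives a barrier of 9.8 kcal/mol in electronic energy above the complex of the two partners at B3LYP-D3(BJ)/def2-TZVP//B3LYP-D3(BJ)/def2-SVP in the gas phase. Measured from the separated molecules, the height comes to a barrier of -0.4 kcal/mol in electronic energy above the separated molecules at B3LYP-D3(BJ)/def2-TZVP//B3LYP-D3(BJ)/def2-SVP in the gas phase. The blind forecast of 21.0 kcal/mol for the barrier in electronic energy above the separated molecules at B3LYP-D3(BJ)/def2-TZVP//B3LYP-D3(BJ)/def2-SVP in the gas phase lies 21.4 kcal/mol over the calculated value. The minus sign means that the saddle point lies below the separated molecules, which first bind to a complex 10.2 kcal/mol below them. The whole step comes with a reaction energy in electronic energy between the separate, relaxed molecules of the two sides at B3LYP-D3(BJ)/def2-TZVP//B3LYP-D3(BJ)/def2-SVP in the gas phase that comes to -26.7 kcal/mol.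

The electronic picture of the saddle point remains. Charges are IAO charges and bond orders are Wiberg bond orders in the IAO basis, at B3LYP-D3(BJ)/def2-SVP. For the pair that forms, the bond order of H7-C8 at the transition state, 0.38, is larger than that of H1-O3, 0.26. For the pair that breaks, the bond order of H1-N1 at the transition state, 0.64, is larger than that of B7-H7, 0.55. Beside them stand a C8-O3 bond order of 1.42 at the transition state and a B7-N1 bond order of 0.89. Charge passes between the partners as well: partner A has given up 0.26 e of charge at the transition state, and partner B has taken up 0.26 e of charge at the transition state. O3 carries -0.38 e on O3 at the reactant end of the path and -0.54 e on O3 at the transition state. On the forming side, H1-O3 stands at 25% of its change in bond order, and H7-C8 stands at 41% of its change in bond order. On the breaking side, H1-N1 stands at 25% of its change in bond order, and B7-H7 stands at 43% of its change in bond order. The saddle point has a synchronicity of 0.83 at the transition state. On average the four forming and breaking bonds stand at 33% of their change in bond order at the transition state. The blind forecast that the transition state would be central does not hold: the saddle point is early.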